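The forecaster could see the drawn structures, the bonds that change, the level, the medium and the question asked. It could see no number of the calculation. The reaction as drawn is `C/[N:4]=[N+:5](\C)[N-:1]C(=O)C(F)(F)F.CO/[CH:2]=[CH:8]/C>>CO[C@@H:2]1[N:4](C)[N:5](C)[N:1](C(=O)C(F)(F)F)[C@H:8]1C`. As drawn, from left to right, this step is a 1,3-dipolar cycloaddition of an azimine to an alkene. Partner A is `C/[N:4]=[N+:5](\C)[N-:1]C(=O)C(F)(F)F`, which bears N1, N4 and N5, and partner B is `C/[CH:8]=[CH:2]/OC`, which bears C2 and C8.

In partner A, N5 stands between N1 and N4. N1 carries the trifluoroacetyl group, while N4 and N5 each carry a methyl group. In partner B, the C2-C8 double bond joins a carbon bearing the methoxy group to a carbon bearing a methyl group. Two bonds form, N4-C2 and N1-C8, so a five-membered ring closes from C2, N4, N5, N1 and C8. In the product the trifluoroacetyl group remains on N1 and the methoxy group remains on C2.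

The forecaster reasoned that the trifluoroacetyl group would pull electron density out of N1 and make it the electrophilic end of the dipole, an assignment that is probably mistaken, as that end is more likely N4. On that premise it reasoned that N4 would keep its lone-pair character and act as the nucleophilic end, a role that probably belongs to N1 instead. The forecaster expected the methoxy group to push electron density onto C8, which would make C8 the nucleophilic carbon. The forecaster pictured C8 attacking N1 as N4 approached C2. The forecaster expected N1-C8 to be the shorter of the two new bonds at the transition state and N4-C2 to remain the longer, because the oxygen on C2 should stabilise the positive character developing there. The forecaster concluded that this unequal pair of bonds would make the transition state central. The forecaster judged the dipole reactive and partner B a good electron-rich partner. It expected an entropic penalty for organising the two partners to enter the free-energy barrier.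

In the calculation, the path has a single stage. The optimised saddle point has a single imaginary frequency of 355i cm-1. Of the stretching of the two forming bonds in the imaginary mode, N4-C2 makes up 49%. The structure places N4-C2 at 2.11 Å at the transition state, and the forecast of 2.50 Å for N4-C2 is 0.39 Å longer than the calculated value. For the other new bond the calculation gives N1-C8 at 2.16 Å, and the forecast of 2.05 Å for N1-C8 is 0.11 Å shorter than the calculated value and counts as a hit. The forecast that N1-C8 would be the shorter of the two new bonds at the transition state does not hold. The ring closes with N4-C2 at 1.46 Å at the product end of the path and N1-C8 at 1.48 Å.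

By bond order is meant the Wiberg bond order in the IAO basis, at B3LYP-D3(BJ)/def2-SVP. The bond order of N4-C2 at the transition state, 0.37, and that of N1-C8, 0.33, are about the same. Inside the partners the saddle point carries an N4-N5 bond order of 1.29 at the transition state, a C2-C8 bond order of 1.40 and an N5-N1 bond order of 1.18. How far have the new bonds come? N4-C2 has covered 37% of the way to its product bond order, and N1-C8 has covered 35% of the way to its product bond order. The structure has a synchronicity of 0.96 at the transition state. On average the two forming bonds stand at 36% of their change in bond order at the transition state. The blind forecast that the transition state would be central does not hold: this is an early transition state.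

Now the energies. Barriers are counted from the complex of the two partners; unless something else is named they are given in free energy (harmonic, 1 M), in the gas phase, at ωB97M-V/def2-TZVP//B3LYP-D3(BJ)/def2-SVP. Partner A has the HOMO of partner A at -7.0 eV at B3LYP-D3(BJ)/def2-SVP and the LUMO of partner A at -2.3 eV at B3LYP-D3(BJ)/def2-SVP. Partner B has the HOMO of partner B at -6.0 eV at B3LYP-D3(BJ)/def2-SVP and the LUMO of partner B at 1.1 eV at B3LYP-D3(BJ)/def2-SVP. The gap from the HOMO of partner B to the LUMO of partner A at B3LYP-D3(BJ)/def2-SVP, 3.6 eV, is smaller than the gap from the HOMO of partner A to the LUMO of partner B at B3LYP-D3(BJ)/def2-SVP, 8.1 eV. Over the whole step the calculation yields a reaction energy in free energy (harmonic, 1 M) between the minima at the two ends of the path at ωB97M-V/def2-TZVP//B3LYP-D3(BJ)/def2-SVP in the gas phase that comes to -31.1 kcal/mol. For the saddle point itself, the 15.7 kcal/mol of electronic energy to distort partner A, the 10.9 kcal/mol of electronic energy to distort partner B and the electronic interaction energy of -21.9 kcal/mol between them add up to the barrier of 4.7 kcal/mol in electronic energy above the separated molecules at B3LYP-D3(BJ)/def2-SVP in the gas phase. The step has to clear a barrier in free energy (harmonic, 1 M) above the complex of the two partners at ωB97M-V/def2-TZVP//B3LYP-D3(BJ)/def2-SVP in the gas phase that comes to 24.0 kcal/mol. The blind forecast of 22.0 kcal/mol for the barrier in free energy (harmonic, 1 M) above the complex of the two partners at ωB97M-V/def2-TZVP//B3LYP-D3(BJ)/def2-SVP in the gas phase lies 2.0 kcal/mol under the calculated value and counts as a hit.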